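`C1COC([CH2:1][OH:8])O1.C1CC1[N:6]=[CH2:4]>>C1COC([CH:1]=[O:8])O1.C1CC1[NH:6][CH3:4]`

`FC(F)[CH2:1][OH:8].C1CC1[N:6]=[CH2:4]>>FC(F)[CH:1]=[O:8].C1CC1[NH:6][CH3:4]`

The two reactions shown share their class: either one, taken from left to right as drawn, is an uncatalysed transfer of two hydrogens from an alcohol to an imine.

Same in both reactions: the imine on the left-hand side, with a cyclopropyl ring on N6 and a methylene end at C4, and the amine on the right-hand side, where N6 carries that ring, the former H8 and a methyl group built on C4. In each alcohol, C1 is the carbon bearing O8; H1 sits on C1 and H8 on O8.

Left-hand side of the 1,3-dioxolan-2-yl member: the imine plus an alcohol whose C1 is bonded to the ring carbon between the two oxygens of a five-membered ring. Right-hand side: the amine plus an aldehyde, C1 still on that ring carbon. The difluoromethyl member has an alcohol whose C1 is bonded to a carbon bearing two fluorines, and on its right-hand side the amine plus an aldehyde with C1 on that same carbon.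

New on the right-hand side: H1-C4 and H8-N6. Gone: H1-C1 and O8-H8. C1-O8 rises to a double bond, and C4-N6 drops to a single bond.

The one changed group is the 1,3-dioxolan-2-yl group in one member, the difluoromethyl group in the other. On both sides it sits directly on C1, an atom whose bonds change. C4 and N6 belong to the other molecule.

The same structures, optimised at B3LYP-D3(BJ)/def2-SVP, are used for both kinds of energy, and the harmonic frequencies come from that level; lower means further towards the negative; at 1.0 kcal/mol or less apart, two reaction energies are too close to call; for both members the reaction energy is taken between the separate, relaxed molecules of the two sides, right-hand side less left-hand side; what is compared throughout is the reaction energy at B3LYP-D3(BJ)/def2-SVP in the gas phase; zero-point correction means adding, for each molecule, the energy that its harmonic vibrations keep at absolute zero.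

In electronic energy the 1,3-dioxolan-2-yl member shows a reaction energy of -0.6 kcal/mol, the difluoromethyl member one of 0.6 kcal/mol: a difference of 1.2 kcal/mol, and the 1,3-dioxolan-2-yl member lies lower.

The reaction energies in the zero-point-corrected energy are -1.0 kcal/mol (the 1,3-dioxolan-2-yl member) and 0.2 kcal/mol (the difluoromethyl member): the 1,3-dioxolan-2-yl member is lower in reaction energy by 1.2 kcal/mol.

On paper, the difluoromethyl member's reaction forwards and the 1,3-dioxolan-2-yl member's backwards add up to an exchange, whose energy is the difluoromethyl member's reaction energy less the 1,3-dioxolan-2-yl member's.

The shifts from electronic energy to the zero-point-corrected energy are -0.4 kcal/mol (the 1,3-dioxolan-2-yl member) and -0.4 kcal/mol (the difluoromethyl member): the difference stays at +1.2 kcal/mol, the same to the tenth.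

For this class the count runs over 133 pairs, which draw on 123 reactions: the median sizes are 0.3 kcal/mol for the shift of a reaction energy and 0.2 kcal/mol for the change of a difference; in eight pairs out of ten the change stays at 0.3 kcal/mol or less; for the 91 pairs that can be ranked in electronic energy, the ranking in the zero-point-corrected energy is the same in 90, reversed in none and too close to call in 1; this pair was itself counted.

Looking ahead to the next pair of this class, take the difference as it stands in electronic energy and use that value in the zero-point-corrected energy: eight pairs out of ten stay within 0.3 kcal/mol; the ranking is kept in 90 of 91 ranked pairs; the 0.2 kcal/mol of a difference compares with 0.3 kcal/mol for a reaction energy on its own: larger, though not double; the accuracy of the harmonic treatment is not what these counts test.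

In this pair the difference is the same to the tenth at both settings, within the rule's 0.3 kcal/mol; and the 1,3-dioxolan-2-yl member keeps the lower reaction energy from electronic energy to the zero-point-corrected energy.

How often such an estimate holds was counted on some computed cases of the class; for further cases it may hold less often.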